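The two partners are `C=[C:7]=[O:9]` and `C=N[NH:4][NH2:5]`. In the first, C7 stands between a methylene end and O9, with a double bond drawn to each. In the second, N4 and N5 are neighbours; N4 bears H4 and is joined on its other side to the nitrogen of a methylene imine group, while N5 is the terminal amino nitrogen and bears H5. The products are `C=[CH:7][OH:9]` and `[H]/[N:5]=[N:4]\N=C`.

Which bonds must change? C7-H4 forms and O9-H5 forms. H4-N4 breaks and H5-N5 breaks. N4-N5 rises to a double bond, and C7-O9 drops to a single bond. The reacting atoms close a ring of six atoms at the transition state.

What would one expect from the structures alone? The forecaster reasoned that O9 would be the natural place for a proton and that H5 should be the more mobile of the two hydrogens. It reasoned that the new bond at C7 would demand rehybridization of the cumulene carbon and should therefore come afterwards. The forecaster concluded that H5-N5 would change before C7-H4, and that the path would run in two stages through one saddle point. The forecaster thought that the bond to carbon would dominate the climb, so the transition state should be late. For the height of the climb the forecaster argued from double hydrogen transfers to polar double bonds and expected the poor basicity of O9 to add something on top.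

Two conventions come before any number. On energies: unless something else is named, an energy here is an electronic energy at B3LYP-D3(BJ)/def2-SVP in the gas phase, and a barrier is counted from the complex of the two partners. On bonds: bond orders are Wiberg bond orders in the IAO basis.

Where do the four bonds to hydrogen stand on the reactant side of the path? There is a point to look at with both hydrogens still on nitrogen: at 23% of the stretch of the path in which the bonds change the electronic energy at B3LYP-D3(BJ)/def2-SVP in the gas phase is 32.0 kcal/mol above the complex of the two partners, with C7-H4 at 1.64 Å (bond order 0.13), O9-H5 at 1.76 Å (0.06), H4-N4 at 1.07 Å (0.77), H5-N5 at 1.02 Å (0.84).

The next thing to look at is each hydrogen between its two heavy atoms, close to the top of the energy profile. In the calculation, at 50% of that stretch the energy is 44.0 kcal/mol, with C7-H4 at 1.21 Å (bond order 0.63), O9-H5 at 1.51 Å (0.20), H4-N4 at 1.53 Å (0.28), H5-N5 at 1.09 Å (0.69).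

Where does the saddle point itself lie? By the computed path, the transition state lies at 48% of the stretch of the path in which the bonds change. As to its position, the blind forecast that the transition state would be late does not hold: judged by how far the bond changes have come, the transition state is central.

Do the hydrogens move as a pair or in turn? For the hydrogen that goes to carbon, C7-H4 is half changed at 41% of the stretch of the path in which the bonds change. For the bond that the other hydrogen leaves, H5-N5 is half changed at 62% of that stretch. Turning to the sequence: the blind forecast that H5-N5 would change before C7-H4 along the path does not hold: along the path H5-N5 lags behind C7-H4.

Does that sequence divide the path? The forecast that the path would run in two stages does not hold: the path has a single stage.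

How high is the climb? The optimised saddle point corresponds to a barrier in electronic energy above the complex of the two partners at B3LYP-D3(BJ)/def2-SVP in the gas phase that comes to 44.1 kcal/mol. A single-point energy on the same geometries leads to a barrier in electronic energy above the complex of the two partners at ωB97M-V/def2-TZVP//B3LYP-D3(BJ)/def2-SVP in the gas phase that comes to 56.3 kcal/mol. Concerning the height, the blind forecast of 28.0 kcal/mol for the barrier in electronic energy above the complex of the two partners at B3LYP-D3(BJ)/def2-SVP in the gas phase came out 16.1 kcal/mol too low.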